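Here is what the forecaster saw: `C[C:6]1=[C:7](c2cccc(Cl)c2)[CH2:4]S[CH2:5]1>>C[c:6]1[c:7](-c2cccc(Cl)c2)[cH:4]s[cH:5]1.[H][H]`. As drawn, from left to right, this step is a loss of dihydrogen from a five-membered ring (a 1,4-elimination across the ring). I read the ring as drawn. Five atoms: the sulfur, C4, C5, C6 and C7. C4 carries H4 and C5 carries H5, and both carbons are bonded to the sulfur. C6 and C7 share the double bond. C6 bears the methyl group and C7 bears the chloroaryl group. Now the bookkeeping. H4-C4 breaks, C5-H5 breaks, and H4-H5 forms. In the drawn product C4-C7 and C6-C5 gain double-bond character, and C7-C6 drops to a single bond.

The forecaster pictured both carbon-hydrogen bonds lengthening in one motion while the two hydrogens closed across the ring. It reasoned that the barrier would come from breaking two strong carbon-hydrogen bonds at once. It thought the two hydrogens had to be brought within bonding distance across a ring, and it judged such a loss costly. The forecaster expected the stabilisation of the new ring to be only partly felt at the transition state. From that cost it guessed a figure for the barrier. The forecaster reasoned that the groups on C6 and C7 would leave the two breaking bonds nearly equivalent. It expected C5-H5 and H4-C4 to be stretched by similar amounts, and it guessed one length for both. It judged bond breaking and bond making to be about equally done at the saddle point. It concluded that the transition state would be central.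

I leave that standing and turn to the calculation. How high is the climb? I fix the convention before any energy. The setting, unless another is named: free energy (harmonic, 1 atm), ωB97M-V/def2-TZVP//B3LYP-D3(BJ)/def2-SVP, the gas phase, with a barrier measured from the reactant at its lowest located minimum. The calculation gives a 59.0 kcal/mol barrier above the reactant at its lowest located minimum, in free energy (harmonic, 1 atm) at ωB97M-V/def2-TZVP//B3LYP-D3(BJ)/def2-SVP in the gas phase. The blind forecast of 42.0 kcal/mol for the barrier in free energy (harmonic, 1 atm) above the reactant at its lowest located minimum at ωB97M-V/def2-TZVP//B3LYP-D3(BJ)/def2-SVP in the gas phase lies 17.0 kcal/mol under the calculated value. Next, the whole step from side to side: the calculation has a reaction energy that comes to 2.5 kcal/mol between the separate, relaxed molecules of the two sides, in free energy (harmonic, 1 atm) at ωB97M-V/def2-TZVP//B3LYP-D3(BJ)/def2-SVP in the gas phase.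

I go to the saddle point itself. It carries a single imaginary frequency of 1517i cm-1. Of the stretching of the three forming and breaking bonds in the imaginary mode, H4-H5 makes up 49%. Now the lengths, one bond at a time. I start at C4, where the optimised structures have an H4-C4 distance of 1.10 Å at the reactant end of the path and an H4-C4 distance of 1.53 Å at the transition state. The forecast of 1.45 Å for H4-C4 is 0.08 Å shorter than the calculated value and counts as a hit. I cross the sulfur to C5, which shows a C5-H5 distance of 1.11 Å at the reactant end of the path and a C5-H5 distance of 1.55 Å at the transition state. The forecast of 1.45 Å for C5-H5 is 0.10 Å shorter than the calculated value and counts as a hit. I set the two side by side. H4-C4 at the transition state, 1.53 Å, and C5-H5, 1.55 Å, are about the same. The bond between the hydrogens comes next, with an H4-H5 distance of 1.03 Å at the transition state and then an H4-H5 distance of 0.76 Å at the product end of the path.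

Lengths are settled. I want electrons now. Charges are IAO charges and bond orders are Wiberg bond orders in the IAO basis, at B3LYP-D3(BJ)/def2-SVP. The bonds to hydrogen show an H4-H5 bond order of 0.45 at the transition state, an H4-C4 bond order of 0.45 and a C5-H5 bond order of 0.44. Inside the ring I find a C4-C7 bond order of 1.24, a C6-C5 bond order of 1.26 and a C7-C6 bond order of 1.51. On to the charges, each atom beside its own starting value. H4 goes with a charge of 0.14 e on H4 at the reactant end of the path and a charge of 0.01 e on H4 at the transition state. H5 goes with a charge of 0.14 e on H5 at the reactant end of the path and a charge of 0.01 e on H5 at the transition state. C4 has a charge of -0.31 e on C4 at the reactant end of the path and a charge of -0.27 e on C4 at the transition state. C5 has a charge of -0.32 e on C5 at the reactant end of the path and a charge of -0.28 e on C5 at the transition state.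

What remains is the course of the path. The path runs in one stage. Along the path C5-H5 and H4-C4 change together. Along the path C5-H5 and H4-H5 change together. How far has each bond come at the saddle point? H4-H5 stands at 45% of its change in bond order at the transition state. H4-C4 stands at 52% of its change in bond order. C5-H5 stands at 53% of its change in bond order. On average the three forming and breaking bonds stand at 50% of their change in bond order. The blind forecast that the transition state would be central holds: this is a central transition state.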